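Start with what the drawing puts on and next to the ring atoms: `C/C(Br)=[C:2]1\[CH2:1][C:7](=O)[O:3]1>>CC(Br)=[C:2]=[O:3].O=[C:7]=[CH2:1]`. The step drawn here, read from left to right, is a [2+2] cycloreversion of a 4-alkylidene beta-lactone to two ketenes.

The reactant is a single molecule with one four-membered ring. Read round that ring, the atoms are C2, C1, C7 and O3, with O3 bonded back to C2. C1 is a methylene carbon: it carries two hydrogens and its two ring bonds. C7 is the carbonyl carbon of the lactone, with a doubly bonded oxygen outside the ring and with C1 and O3 as its ring neighbours. O3 is the ring oxygen, held by single bonds to C7 and C2. C2 carries no hydrogen. Besides its two ring bonds it holds a double bond to a carbon outside the ring, and that outside carbon bears a bromine and a methyl group. The bromine and the methyl group therefore stand one atom away from C2, and neither is attached to a labelled atom.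

Two ring bonds break, C1-C2 and C7-O3, and these two share no atom. The other two ring bonds, C1-C7 and O3-C2, each rise to a double bond. The ring is gone, and one molecule has become two. In `CC(Br)=[C:2]=[O:3]`, C2 is doubly bonded to O3 and still doubly bonded to the carbon with the bromine and the methyl group. In `[CH2:1]=[C:7]=O`, C7 is doubly bonded to the methylene carbon C1 and still doubly bonded to the oxygen it carried as a carbonyl carbon.

Counted from the reactant at its lowest located minimum; in this class one molecule passes through the saddle point; all at B3LYP-D3(BJ)/def2-SVP in the gas phase, the geometries and harmonic frequencies too. The energy that vibrations keep at absolute zero, the zero-point energy, differs between starting point and saddle point: that difference is added. This reaction's barrier: 49.2 kcal/mol in electronic energy, 46.4 kcal/mol with zero-point energy; the correction is -2.8 kcal/mol. Four in five of 55 counted reactions of the class show a correction from -3.1 kcal/mol to -2.6 kcal/mol, median -2.8 kcal/mol. For a further reaction of the class: its electronic barrier less 2.8 kcal/mol, margin 0.3 kcal/mol: enough in at least four of five counted reactions. Here: 46.4 kcal/mol with the median correction, 46.4 kcal/mol by the calculation: 0.0 kcal/mol apart, inside the margin.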